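The bonds to be made and broken are read from the reaction as drawn, `O=[N+]([O-])/[CH:8]=[CH:9]/[CH:4]=[CH2:1].c1coc(C[CH:7]=[O:6])c1>>O=[N+]([O-])[C@H:8]1[CH:9]=[CH:4][CH2:1][O:6][C@@H:7]1Cc1ccco1`. Two new bonds form, C8-C7 and C1-O6, and these join the two molecules at both ends. Nothing in the drawing breaks outright. C7-O6 drops to a single bond, C8-C9 and C4-C1 each drop to a single bond, and C9-C4 rises to a double bond. The new ring holds C8, C9, C4, C1, O6 and C7, six atoms in all. The nitro group stays on C8, and C7 keeps its methylene link to a furan ring, which is drawn alike on both sides.

As drawn, from left to right, this step is a hetero-Diels-Alder reaction of a diene with a heterodienophile.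

How high does the saddle point of this step lie? What becomes of that height when one kind of energy replaces another? And where does the step end, relative to its start? One saddle point can carry several barriers, each correct in its own terms, so the terms come first. The setting, unless another is named: electronic energy, ωB97M-V/def2-TZVP//B3LYP-D3(BJ)/def2-SVP, the gas phase, with a barrier measured from the separated molecules.

In these terms, the calculation assigns the step a barrier of 21.6 kcal/mol in electronic energy above the separated molecules at ωB97M-V/def2-TZVP//B3LYP-D3(BJ)/def2-SVP in the gas phase. Adding zero-point energy to the same saddle point gives a barrier of 24.1 kcal/mol in electronic energy with zero-point energy above the separated molecules at ωB97M-V/def2-TZVP//B3LYP-D3(BJ)/def2-SVP in the gas phase. As a correction, at B3LYP-D3(BJ)/def2-SVP in the gas phase, electronic energy with zero-point energy in place of electronic energy raises the barrier, counted from the separated molecules, by 2.5 kcal/mol.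

Enthalpy is the next kind of energy, and the step then has a barrier of 23.1 kcal/mol in enthalpy above the separated molecules at ωB97M-V/def2-TZVP//B3LYP-D3(BJ)/def2-SVP in the gas phase. Expressed as a shift, at B3LYP-D3(BJ)/def2-SVP in the gas phase, enthalpy in place of electronic energy raises the barrier, counted from the separated molecules, by 1.5 kcal/mol.

Free energy follows, first in its harmonic form, which yields a barrier of 38.3 kcal/mol in free energy (harmonic, 1 atm) above the separated molecules at ωB97M-V/def2-TZVP//B3LYP-D3(BJ)/def2-SVP in the gas phase. The corresponding shift is this: at B3LYP-D3(BJ)/def2-SVP in the gas phase, free energy (harmonic, 1 atm) in place of electronic energy raises the barrier, counted from the separated molecules, by 16.7 kcal/mol.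

The treatment of low modes after Grimme gives each vibration an entropy between that of a harmonic oscillator and that of a free rotor, and the softer the vibration, the closer to the rotor, while zero-point energy and enthalpy stay harmonic. With this treatment the step has a barrier of 38.9 kcal/mol in free energy (low modes after Grimme, 1 atm) above the separated molecules at ωB97M-V/def2-TZVP//B3LYP-D3(BJ)/def2-SVP in the gas phase. In the form of a shift, at B3LYP-D3(BJ)/def2-SVP in the gas phase, free energy (low modes after Grimme, 1 atm) in place of electronic energy raises the barrier, counted from the separated molecules, by 17.3 kcal/mol.

The standard state is the remaining choice. The harmonic treatment then yields a barrier of 36.4 kcal/mol in free energy (harmonic, 1 M) above the separated molecules at ωB97M-V/def2-TZVP//B3LYP-D3(BJ)/def2-SVP in the gas phase. The treatment after Grimme yields a barrier of 37.0 kcal/mol in free energy (low modes after Grimme, 1 M) above the separated molecules at ωB97M-V/def2-TZVP//B3LYP-D3(BJ)/def2-SVP in the gas phase.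

Where, then, does the step lead? The path has a -17.2 kcal/mol reaction energy in electronic energy between the minima at the two ends of the path at B3LYP-D3(BJ)/def2-SVP in the gas phase. The step ends with a -21.0 kcal/mol reaction energy in electronic energy between the minima at the two ends of the path at ωB97M-V/def2-TZVP//B3LYP-D3(BJ)/def2-SVP in the gas phase.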